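What happens at the reacting atoms of this step, and what margin do I keep on its reaction energy?

Start with the two sides as drawn: `C[c:3]1[n:2][cH:1][cH:8][n:6][n:4]1.O=C[CH:9]=[CH2:5]>>C[C@:3]12[N:2]=[CH:1][C@H:8]([N:6]=[N:4]1)[C@@H:9](C=O)[CH2:5]2`. As drawn, from left to right, this step is a Diels-Alder reaction of an azine with an alkene or allene.

On the left stand two molecules. One is a six-membered ring with three nitrogens and a methyl group. The other is acrolein. In the ring, C3 carries the methyl group and C8 carries a hydrogen. In acrolein, C9 carries the formyl group and a hydrogen, and C5 is the methylene end of the double bond C5-C9.

On the right stands one molecule, a bicyclic compound with C3 and C8 as its bridgeheads and three bridges of two atoms each: N2 and C1, N4 and N6, C5 and C9.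

Two bonds are new on the product side. C3-C5 forms, and C8-C9 forms. No atom leaves, and no bond breaks outright. C5-C9 drops to a single bond. Within the old ring, N2-C1 rises to a double bond. N4-N6 rises to a double bond as well. C3-N2 drops to a single bond, and so does C3-N4. N6-C8 drops to a single bond, and so does C1-C8.

Each reaction energy is the difference between the separate, relaxed molecules of the two sides: what the product side has, less what the reactant side has; throughout this class two molecules become one; energies, geometries and harmonic frequencies alike come from B3LYP-D3(BJ)/def2-SVP, gas phase; 298.15 K, every species an ideal gas at 1 atm. This step has an electronic reaction energy of -11.8 kcal/mol; in free energy it stands at 6.5 kcal/mol: a correction of +18.3 kcal/mol. +15.7 kcal/mol is the entropy term by itself: two freely moving molecules have become one, which trades translation and rotation for vibration; beside the entropy term stands +2.6 kcal/mol of zero-point energy and thermal enthalpy. Across all classes, over 22,021 computed steps in which two molecules become one (none larger than 28 non-hydrogen atoms), the middle one of the corrections is +18.1 kcal/mol; four in five stay between +16.1 kcal/mol and +19.7 kcal/mol; without a class to go by, the estimate is the electronic reaction energy plus 18.1 kcal/mol, give or take 2.0 kcal/mol. That margin comes from the classes counted, most of them cycloadditions, and does not hold for every class: many steps that join two molecules add only about 15 kcal/mol. Set apart as this class, 586 counted steps show a median correction of +18.7 kcal/mol, with +17.4 kcal/mol to +20.2 kcal/mol for four in five; the step told here stands inside that range. On a further step of the class the estimate of the reaction energy in free energy is its electronic reaction energy plus 18.7 kcal/mol, give or take 1.5 kcal/mol, that range's farthest reach from its median; such a margin covers the correction alone and says nothing of how accurate either reaction energy is. On this step the coarser rule gives 6.3 kcal/mol against 6.5 kcal/mol computed: 0.2 kcal/mol apart, inside the coarser rule's margin of 2.0 kcal/mol. Worked with the class's median, -11.8 kcal/mol plus 18.7 kcal/mol comes to 6.9 kcal/mol, 0.4 kcal/mol from the computed 6.5 kcal/mol, inside the class's margin of 1.5 kcal/mol; of the two the rule by the count of molecules lands nearer.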